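`C1[CH:9]=[CH:6][CH:8]=[CH:7]1.C[CH:3]=[S:1]`

A methyl group and one hydrogen sit on C3 in the reaction as drawn, `C1[CH:9]=[CH:6][CH:8]=[CH:7]1.C[CH:3]=[S:1]>>C[C@@H:3]1[C@@H:9]2C[C@@H:7]([CH:8]=[CH:6]2)[S:1]1`, and S1 carries nothing but its double bond to C3. The step drawn here, read from left to right, is a hetero-Diels-Alder reaction of a diene with a thiocarbonyl compound. The diene is cyclopentadiene, `C1[CH:9]=[CH:6][CH:8]=[CH:7]1`: a five-membered ring made up of the four diene carbons C9, C6, C8 and C7 plus one methylene carbon. C9 and C7, the two ends of the diene, each bear one hydrogen and each stand next to that methylene. The other molecule, `C[CH:3]=[S:1]`, is the thiocarbonyl compound. The product, `C[C@@H:3]1[C@@H:9]2C[C@@H:7]([CH:8]=[CH:6]2)[S:1]1`, is one bicyclic molecule. Two bonds are new there: C9-C3 forms and C7-S1 forms. C3-S1 drops to a single bond. C9-C6 drops to a single bond, C8-C7 drops to a single bond, and C6-C8 rises to a double bond. The six-membered ring holds C3, S1, C7, C8, C6 and C9, and the methylene carbon bridges C9 and C7. The drawing marks C3, C9 and C7 as stereocentres. The two levels differ in how the energy is computed, not in the structures: the geometries are those of B3LYP-D3(BJ)/def2-SVP; reaction energies are differences between the separate, relaxed molecules of the two sides; electronic energies in the gas phase are used throughout. This step's reaction energy reads -29.4 kcal/mol at B3LYP-D3(BJ)/def2-SVP and -31.9 kcal/mol at ωB97M-V/def2-TZVP, a shift of -2.5 kcal/mol. In this class, with 160 steps counted, shifts run from -5.9 kcal/mol to -1.6 kcal/mol in eight cases of ten, with a median of -3.8 kcal/mol; this step, one of those counted, lies inside that span. As to a further step of the class, its reaction energy at B3LYP-D3(BJ)/def2-SVP less 3.8 kcal/mol stands for the one at ωB97M-V/def2-TZVP, give or take 2.2 kcal/mol, as far as that span reaches from the median; that margin is on the change of level alone; a margin of more than half the median (2.2 kcal/mol on 3.8 kcal/mol) leaves the sign of the shift settled in eight cases of ten and its size open between -5.9 kcal/mol and -1.6 kcal/mol: what carries over is which way, not how far. Applied to this step, the rule turns -29.4 kcal/mol into -33.2 kcal/mol (less 3.8 kcal/mol); the calculation at ωB97M-V/def2-TZVP has -31.9 kcal/mol, 1.3 kcal/mol away, inside the margin; the rule aside, 2.5 kcal/mol separates the value at B3LYP-D3(BJ)/def2-SVP from the value at ωB97M-V/def2-TZVP.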